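Before trusting any number, look at what the drawing itself settles: `[CH2:2]=[N+:9]=[N-:8].C[C:5]#[C:4]c1ccco1>>C[C:5]1=[C:4](c2ccco2)[N:8]=[N:9][CH2:2]1`. Partner A is `[CH2:2]=[N+:9]=[N-:8]`, which bears C2, N8 and N9, and partner B is `C[C:5]#[C:4]c1ccco1`, which bears C4 and C5. C4 carries a furyl ring and C5 carries a methyl group. C2 is a methylene end with two hydrogens. N9 is the central nitrogen, with a formal positive charge, and N8 is the terminal nitrogen, with a formal negative charge. As drawn, from left to right, this step is a 1,3-dipolar cycloaddition of a diazo compound to an alkyne.

What has to change? Two bonds form, C2-C5 and N8-C4. The ring they close has five atoms: C2, C5, C4, N8 and N9. C5-C4 is drawn triple in partner B and double in the product, and C2-N9 is drawn double in partner A and single in the product.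

Which new bond runs in front, and how high is the barrier? The drawing alone leaves both questions open, and a forecast has to start from the substituents. The forecaster reasoned that C2 would act as the nucleophilic end of the dipole. It reasoned that the furyl ring would place the larger coefficient of the accepting orbital on C5. The forecaster concluded that C2-C5 would lead N8-C4 at the transition state. It expected the furyl ring to delay the N8-C4 contact further. The forecaster expected N8-C4 to be the longer of the two contacts there. The barrier should sit below that of an unactivated alkyne, thanks to the conjugation, and above that of an ester-activated one.

So what must be checked first? The geometry of the saddle point comes before anything else, and the optimised structure has C2-C5 at 2.21 Å and N8-C4 at 2.42 Å at the transition state. The forecast of 2.25 Å for C2-C5 turned out 0.04 Å too long, which counts as a hit. The forecast of 2.50 Å for N8-C4 turned out 0.08 Å too long, which counts as a hit. For scale, the product end of the path has C2-C5 at 1.49 Å at the product end of the path and N8-C4 at 1.44 Å.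

Lengths alone say little about bonding, so what do the electrons show? The charges are IAO charges and the bond orders are of Wiberg's kind, in the IAO basis, at B3LYP-D3(BJ)/def2-SVP. The saddle point carries a C2-C5 bond order of 0.32 at the transition state and an N8-C4 bond order of 0.21. C2-C5 stands at 31% of its change in bond order, and N8-C4 stands at 20% of its change in bond order. The blind forecast that C2-C5 would be further along than N8-C4 at the transition state has the numbers leaning in its favour: they put C2-C5 ahead, though not by enough on every measure for a firm call.

And the bonds that the partners bring with them? The same point carries a C2-N9 bond order of 1.31 at the transition state, a C5-C4 bond order of 2.41 and an N9-N8 bond order of 2.33.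

Where does this place the saddle point between the two ends? The two forming bonds have made 25% of their change in bond order on average, and the transition state is early. The path runs in one stage.

Which way does charge move between the partners? Partner A has given up 0.12 e of charge at the transition state, and partner B has taken up 0.12 e of charge at the transition state. The frontier orbitals can be put beside that: the gap from the HOMO of partner A to the LUMO of partner B at B3LYP-D3(BJ)/def2-SVP, 5.5 eV, is larger than the gap from the HOMO of partner B to the LUMO of partner A at B3LYP-D3(BJ)/def2-SVP, 4.5 eV.

How high is the climb? Unless the sentence names something else, read every energy as electronic energy at PBE0-D3(BJ)/def2-TZVP on geometries from B3LYP-D3(BJ)/def2-SVP in the gas phase and every barrier as measured from the complex of the two partners. The calculation gives a barrier of 19.2 kcal/mol at PBE0-D3(BJ)/def2-TZVP//B3LYP-D3(BJ)/def2-SVP in the gas phase, in electronic energy, above the complex of the two partners. The blind forecast of 17.0 kcal/mol for the barrier in electronic energy above the complex of the two partners at PBE0-D3(BJ)/def2-TZVP//B3LYP-D3(BJ)/def2-SVP in the gas phase turned out 2.2 kcal/mol too low.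

One question remains: where does the step end? It closes with a reaction energy of -54.6 kcal/mol at PBE0-D3(BJ)/def2-TZVP//B3LYP-D3(BJ)/def2-SVP in the gas phase, in electronic energy, between the minima at the two ends of the path.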